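At the reactant end of the path stands `C[C:5]1(C)[CH2:4][N:7](c2ccoc2)[C:6]1=O`. Its core is a four-membered ring of three carbon atoms and one nitrogen atom. Within that ring, N7 bears a furan ring through one of the furan's carbon atoms, C6 is the carbonyl carbon, C5 bears two methyl groups, and C4 is the methylene carbon that joins C5 to N7.

The reaction as drawn is `C[C:5]1(C)[CH2:4][N:7](c2ccoc2)[C:6]1=O>>C[C:5](C)=[CH2:4].O=[C:6]=[N:7]c1ccoc1`. As drawn, from left to right, this step is a [2+2] cycloreversion of a beta-lactam to an alkene and an isocyanate. The ring comes apart between the two sides of the reaction: C5 stays with C4, and C6 stays with N7. C5-C6 breaks, and C4-N7 breaks. C5-C4 rises to a double bond in `[CH2:4]=[C:5](C)C`, which keeps both methyl groups on C5. N7-C6 rises to a double bond in `O=[C:6]=[N:7]c1ccoc1`, which keeps the furan ring on N7 and the oxygen on C6. The furan ring itself stands unchanged on both sides of the reaction as drawn. The path between the two sides is a matter for the calculation.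

The level is B3LYP-D3(BJ)/def2-SVP in the gas phase, the energies are given in electronic energy and a barrier is counted from the minimum at the reactant end of the path, unless something else is named. Bond orders are Wiberg bond orders in the IAO basis.

Take C4-N7 and C5-C6 on the climb in the calculation: 26% into the stretch of the path in which the bonds change, the electronic energy at B3LYP-D3(BJ)/def2-SVP in the gas phase stands at 46.3 kcal/mol above the minimum at the reactant end of the path; C5-C6 is 1.55 Å long (bond order 0.85), C4-N7 is 2.03 Å long (0.60).

Where does the transition state lie? The transition state lies at 57% of the stretch of the path in which the bonds change. How high does it stand? The calculation arrives at a 52.6 kcal/mol barrier in electronic energy above the minimum at the reactant end of the path at B3LYP-D3(BJ)/def2-SVP in the gas phase. Beside it stands a 56.2 kcal/mol barrier in electronic energy above the minimum at the reactant end of the path at ωB97M-V/def2-TZVP//B3LYP-D3(BJ)/def2-SVP in the gas phase. What is the position of the transition state by the bond orders of the two breaking bonds? At the transition state the two breaking bonds stand, on average, at 53% of their change in bond order; under 40% counts as early and over 60% as late, so it is central; the per cent of the stretch measures something else, the place on the way.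

At the saddle point, C4-N7 and C5-C6 are again the bonds to read: 57% into the stretch of the path in which the bonds change, the electronic energy at B3LYP-D3(BJ)/def2-SVP in the gas phase stands at 52.6 kcal/mol above the minimum at the reactant end of the path; C5-C6 is 1.71 Å long (bond order 0.63), C4-N7 is 2.37 Å long (0.23). From the point at 57% of that stretch the energy has 39.9 kcal/mol yet to fall to the minimum at the product end of the path. The step as drawn has a reaction energy of 12.7 kcal/mol in electronic energy between the minima at the two ends of the path at B3LYP-D3(BJ)/def2-SVP in the gas phase.

Do C5-C6 and C4-N7 change together or one after the other? Along the path C5-C6 lags behind C4-N7. At the saddle point itself, at the transition state, C5-C6 is less advanced than C4-N7. In the calculation, C4-N7 has made half of its change by 35% of the stretch of the path in which the bonds change, and C5-C6 has made half of its change by 66% of that stretch.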